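What did the forecaster have in front of it? I list it. It had the two drawn structures, the bonds that change, the level and the medium. It had no energy, no length, no bond order.

I read the structures myself. The reactant is `[H]/[N:6]=[C:7](\O)[O:5][CH2:4]O`. The product is `O[C:7]([NH:6][CH2:4]O)=[O:5]`. The atom C4 is a methylene carbon that bears a hydroxyl group. In the reactant it hangs on O5. In the product it hangs on N6. Between the two drawings C4-O5 breaks and C4-N6 forms. O5 and N6 both sit on C7. So the reacting atoms C4, O5, C7 and N6 close a ring of four atoms at the saddle point. That much is plain.

Now the forecaster's reasoning. The forecaster reasoned that C4 would bridge O5 and N6 inside that small ring. It reasoned that a saturated carbon in such a four-centre shift would have to become five-coordinate and almost planar. The forecaster argued that the hydroxyl group on C4 would give that carbon scant help, since it expected no real cation or anion to develop. The forecaster concluded that the barrier should stand above that of a proton transfer or a nucleophilic addition.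

On position, the forecaster thought the product should be the more stable side. It reasoned that this should pull the saddle point toward the reactant side, but that the tight ring would keep both partial bonds stretched alike. The forecaster judged the transition state to be central. It expected the breaking bond to be the shorter of the two partial bonds.

I turn to the calculation. I take the geometry at once. The saddle point shows lengths of 2.42 Å for C4-N6 and 2.20 Å for C4-O5 at the transition state.

Next I ask how far each bond has changed. A convention is needed here: the charges are IAO charges and the bond orders are of Wiberg's kind, in the IAO basis, at B3LYP-D3(BJ)/def2-SVP on the data set's geometries. The calculation gives a C4-N6 bond order of 0.22 at the transition state and a C4-O5 bond order of 0.27. On how far each has come: C4-N6 has made 21% of its change in bond order, and C4-O5 has made 70% of its change in bond order. At the transition state, C4-N6 is less advanced than C4-O5. For the pair I note that on average the two forming and breaking bonds stand at 46% of their change in bond order at the transition state. The calculation also gives a synchronicity of 0.47 at the transition state.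

What of the two bonds to C7? The calculation gives a C7-O5 bond order of 1.32 at the transition state and a C7-N6 bond order of 1.55.

And the charges in the ring? The calculation puts 0.16 e on C4, -0.59 e on O5 and -0.61 e on N6.

Now I need energies. I fix the convention: energies are given in electronic energy at B3LYP-D3/TZVP in the gas phase, unless something else is named, and a barrier is counted from the reactant as the data set optimised it on its own. The energies are the RGD1 data set's own, at B3LYP-D3/TZVP; the set assigned the saddle point to this reaction with a trained classifier and reports no path followed from it at a DFT level; bond orders and charges are ours, at B3LYP-D3(BJ)/def2-SVP on the data set's geometries. For the step as written the calculation gives a barrier of 40.0 kcal/mol in electronic energy at B3LYP-D3/TZVP in the gas phase (above the reactant as the data set optimised it on its own). Between the two sides it gives a reaction energy of -25.9 kcal/mol in electronic energy at B3LYP-D3/TZVP in the gas phase (between the molecules of the two sides, each as the data set optimised it on its own). For the way back it gives a 65.9 kcal/mol reverse barrier in electronic energy at B3LYP-D3/TZVP in the gas phase (above the product as the data set optimised it on its own).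

I go through the guesses one at a time. On the height: the blind forecast of 42.0 kcal/mol for the barrier in electronic energy at B3LYP-D3/TZVP in the gas phase (above the reactant as the data set optimised it on its own) came out 2.0 kcal/mol too high, which counts as a hit. On the look of the saddle point: the blind forecast that the transition state would be central holds: this is a central transition state. On the forming bond: the blind forecast of 2.05 Å for C4-N6 at the transition state came out 0.37 Å too short. On the breaking bond: the forecast of 1.95 Å for C4-O5 came out 0.25 Å too short.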